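A fragile ring: that would be the first thought of anyone shown this seven-membered sulfone. The step in question is `CC(C)(C)[C:10]1=[CH:8][CH2:2][S:4](=O)(=O)[CH2:3][CH:5]=[CH:6]1>>CC(C)(C)/[C:10]([CH:8]=[CH2:2])=[CH:6]/[CH:5]=[CH2:3].O=[S:4]=O`. As drawn, from left to right, this step is a cheletropic loss of sulfur dioxide from a 2,7-dihydrothiepine 1,1-dioxide to a hexa-1,3,5-triene whose middle double bond is cis along the chain. Going round the ring from sulfur, S4 is bonded to C2, then come C8, C10, C6, C5 and C3, and C3 closes back on S4. The ring holds two double bonds, C8-C10 and C6-C5, and the tert-butyl group stands on C10. To reach the products, C2-S4 and C3-S4 break, and the sulfur leaves with both of its oxygens. In the open chain, C2-C8, C5-C3 and C10-C6 each rise to a double bond, while C8-C10 and C6-C5 each drop to a single bond.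

The forecaster reasoned that the ring was flexible enough for both allylic carbons to peel away from sulfur while the pi system developed smoothly. It judged the departing sulfur dioxide to be an excellent leaving group. The forecaster thought that the tert-butyl group would perturb the electronics little. It expected a concerted cleavage that would be mildly asynchronous. The forecaster reasoned that C2-S4 should be somewhat further along than C3-S4 because C2 stood nearer the substituted carbon. Both carbon-sulfur distances were expected to stretch beyond a normal single bond and to stay short of full separation. The forecaster concluded that the transition state would be central, midway between reactant and product. It reasoned that the good leaving group and the conjugation developing along the way should both ease the climb.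

The geometry comes first, beginning with the intact ring. In the calculation the reactant has C2-S4 measuring 1.85 Å at the reactant end of the path and C3-S4 measuring 1.85 Å. The saddle point on the path has C2-S4 measuring 2.51 Å at the transition state. The forecast of 2.45 Å for C2-S4 was 0.06 Å too short, which counts as a hit. The other carbon-sulfur bond appears in the optimised structure as C3-S4 measuring 2.23 Å, and the forecast of 2.35 Å for C3-S4 was 0.12 Å too long, which counts as a hit.

Energies come next. Unless something else is named, an energy here is an enthalpy at ωB97M-V/def2-TZVP on geometries from B3LYP-D3(BJ)/def2-SVP in the gas phase, and a barrier is counted from the reactant at its lowest located minimum. Between the ring and its fragments the calculation places a reaction energy of 20.9 kcal/mol in enthalpy between the separate, relaxed molecules of the two sides at ωB97M-V/def2-TZVP//B3LYP-D3(BJ)/def2-SVP in the gas phase. The climb from the ring to the saddle point comes out as a 37.1 kcal/mol barrier in enthalpy above the reactant at its lowest located minimum at ωB97M-V/def2-TZVP//B3LYP-D3(BJ)/def2-SVP in the gas phase. The blind forecast of 24.0 kcal/mol for the barrier in enthalpy above the reactant at its lowest located minimum at ωB97M-V/def2-TZVP//B3LYP-D3(BJ)/def2-SVP in the gas phase was 13.1 kcal/mol too low.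

There remains the question of where on the path the saddle point stands, and bond orders speak to it. By bond order is meant the Wiberg bond order in the IAO basis, by charge the IAO charge, at B3LYP-D3(BJ)/def2-SVP. The two breaking bonds appear there as C2-S4 with a bond order of 0.20 at the transition state and C3-S4 with a bond order of 0.35. Along the carbon chain, the bonds that gain order stand as C2-C8 with a bond order of 1.59, C10-C6 with a bond order of 1.47 and C5-C3 with a bond order of 1.43. The two bonds that lose order appear as C8-C10 with a bond order of 1.28 and C6-C5 with a bond order of 1.37.

The charges on the three atoms at the breaking bonds can be read in the same way, each beside its own starting value. At sulfur the path takes S4 with a charge of 1.91 e at the reactant end of the path to S4 with a charge of 1.47 e at the transition state. On one carbon the pair is C2 with a charge of -0.44 e at the reactant end of the path and C2 with a charge of -0.30 e at the transition state. On the other carbon the pair is C3 with a charge of -0.44 e at the reactant end of the path and C3 with a charge of -0.35 e at the transition state.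

Progress along each breaking bond can now be stated directly. C2-S4 stands at 73% of its change in bond order, and C3-S4 stands at 54% of its change in bond order. C2-S4 is further along than C3-S4 at the transition state. The path runs in one stage, with a synchronicity of 0.85 at the transition state. The two breaking bonds have made 63% of their change in bond order on average at the transition state. The blind forecast that the transition state would be central does not hold: this is a late transition state.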